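On seeing `N[C:6](=[O:1])[C:3]([NH2:9])=O` and the product `[NH-:9][C:3](=O)[C+:6](N)[OH:1]`, the forecaster thought of a proton handed over inside one molecule. The drawn structures show what has to happen. H9 sits on N9 in the reactant and on O1 in the product; N9 is bonded to C3, C3 to C6, and C6 carries O1. The N9-H9 bond breaks and the O1-H9 bond forms, and the product is drawn with a negative formal charge on N9 and a positive one on C6.

The forecaster reasoned that the hydrogen would have to travel across a tight loop of atoms, with the breaking and forming bonds bent against each other. It reasoned that the separated charges of the product would find nothing in the surrounding medium to screen them, so that the product should lie well above the neutral reactant. The forecaster judged the amide nitrogen a poor acid and the carbonyl oxygen a middling base. From the cramped geometry and the costly product the forecaster concluded that the barrier should be high. It reasoned further that a step of this kind should have a transition state close to the product in appearance, with N9-H9 expected to be stretched and O1-H9 expected to be near its final length.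

The geometry of the hydrogen transfer comes before the energies. In the reactant the optimised structure has N9-H9 at 1.01 Å at the reactant end of the path. The saddle point places N9-H9 at 1.72 Å at the transition state. For this breaking bond, the forecast of 1.35 Å for N9-H9 was 0.37 Å too short. The partner bond to oxygen is found with O1-H9 at 1.07 Å, and the end of the path has O1-H9 at 0.98 Å at the product end of the path. The blind forecast of 1.20 Å for O1-H9 at the transition state was 0.13 Å too long, which counts as a hit.

Lengths are one view of the transfer and bond orders are another; here by bond order is meant the Wiberg bond order in the IAO basis, by charge the IAO charge, at B3LYP-D3(BJ)/def2-SVP. The computed values are an N9-H9 bond order of 0.22 at the transition state and an O1-H9 bond order of 0.61. Set against the two ends of the path, N9-H9 has covered 78% of the way to its product bond order, and O1-H9 has covered 76% of the way to its product bond order. As to the course of the transfer, along the path N9-H9 and O1-H9 change together, and the path has a single stage. The atoms between which the hydrogen moves can also be followed by their charges. N9 carries a charge of -0.46 e on N9 at the reactant end of the path and a charge of -0.64 e on N9 at the transition state. For O1 the calculation finds a charge of -0.49 e on O1 at the reactant end of the path and a charge of -0.39 e on O1 at the transition state. Averaged over the bonds, the two forming and breaking bonds have made 77% of their change in bond order on average. Regarding the position of the saddle point along the path, the blind forecast that the transition state would be late holds: this is a late transition state.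

There remains the question of how high the step is. For the energies, the level is ωB97M-V/def2-TZVP//B3LYP-D3(BJ)/def2-SVP in the gas phase and the energies are given in electronic energy, unless something else is named; a barrier is counted from the minimum at the reactant end of the path. The two minima are separated by a 52.5 kcal/mol reaction energy in electronic energy between the minima at the two ends of the path at ωB97M-V/def2-TZVP//B3LYP-D3(BJ)/def2-SVP in the gas phase. The climb to the saddle point comes out as a 57.6 kcal/mol barrier in electronic energy above the minimum at the reactant end of the path at ωB97M-V/def2-TZVP//B3LYP-D3(BJ)/def2-SVP in the gas phase. On this quantity, the blind forecast of 48.0 kcal/mol for the barrier in electronic energy above the minimum at the reactant end of the path at ωB97M-V/def2-TZVP//B3LYP-D3(BJ)/def2-SVP in the gas phase was 9.6 kcal/mol too low.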